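I start with the bonds in `Cc1c(C)c(c(nc1Nc1c[n:5]cc2ccccc12)C)O.C=C[CH2:7][Br:2]>>c1(Nc2c(c(c(c(n2)C)O)C)C)c2ccccc2c[n+:5]([CH2:7]C=C)c1.[Br-:2]`: N5-C7 forms and C7-Br2 breaks. What happens here is a halide displacement at carbon by the ring nitrogen of a pyridine-type heteroarene. Now the atoms. N5 sits in a six-membered ring fused to a benzene ring, and it bears no hydrogen. Each of its two ring neighbours is a carbon with one hydrogen. Next to one of those carbons stands the carbon that carries the amine bridge to the other ring. That other ring holds a second ring nitrogen, three methyl groups and a hydroxyl group. None of those atoms changes a bond in this step. C7 is a methylene carbon, and it carries Br2 and a vinyl group. On the right of the arrow, N5 carries C7 and a formal positive charge, and Br2 stands as bromide.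

I write down what is open. How long are the two changing bonds at the transition state? How far has each one changed there? How straight is the line through C7? Which partner gives charge? What is the barrier?

Lengths come first. The allyl bromide carries C7-Br2 measuring 1.96 Å at the path's start. The computed saddle point has an N5-C7 distance of 1.94 Å and C7-Br2 at 2.57 Å at the saddle point. On the right of the arrow I find N5-C7 at 1.48 Å at the product end of the path.

Next I need one convention: bond orders (Wiberg) and charges come from GFN2-xTB. Now I can ask how far each bond has changed. The calculation returns N5-C7 with a bond order of 0.37 in the transition structure, beside C7-Br2 with a bond order of 0.43. I turn to the line through C7. The saddle point has N5-C7-Br2 at 165° in the transition structure.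

I move on to charge. In the calculation, the substrate has given up charge at the transition state, and the allyl bromide has taken up charge at the saddle point.

One question remains: how high? The neural network potential OrbMol v2 yielded geometries and energies. For the height I keep one convention: energies are gas-phase electronic energy, measured from the partners' complex, unless noted. The step comes out with a barrier of 27.6 kcal/mol. The path started from a single starting conformer. The potential imitates ωB97M-V/def2-TZVPD.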